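`C[C:6](C)([NH:1][CH:2]=[C:7]=[NH:9])[CH3:3]`

A tert-butyl group sits on N1 of the reactant, and N1 also carries one hydrogen and the chain carbon C2: `C[C:6](C)([NH:1][CH:2]=[C:7]=[NH:9])[CH3:3]>>[H]/[N:9]=[C:7](\[CH:2]=[NH+:1]/[C-:6](C)C)[CH3:3]`. A carbon-carbon bond forms, a carbon-carbon bond breaks, a carbon-nitrogen single bond becomes a double bond and a carbon-carbon double bond becomes a single bond: this pattern the step shares with the other members of its class, steps that start from one molecule, all from a public data set, all recomputed at one level. Of a structure only the changing bonds, and which of them have an atom in common, decide on membership; 9 non-hydrogen atoms is the largest member's size. In this step, C6 is the carbon of the tert-butyl group that is bonded to N1, and it bears three methyl groups. One of these methyl groups is labelled C3, and it is the group that changes partners. From N1 the chain runs through C2, which bears one hydrogen, to C7, which bears no hydrogen and is drawn with double bonds to both C2 and N9. N9 ends the chain and carries one hydrogen. The reactant is drawn as a neutral molecule with no formal charge on any atom. In the reactant, C3 and C7 are linked only through C6, N1 and C2. C6-C3 breaks and C3-C7 forms in the same step, and C2-C7 drops to a single bond. What is new in the product is a methyl group on C7, which now bears C3, C2 and N9. C6 now bears two methyl groups and a formal negative charge. N1 is drawn with its hydrogen, a double bond to C2 and a formal positive charge, and the two formal charges stand on neighbouring atoms. The two barriers told here count from the minimum at the reactant end of the path; in this class one molecule passes through the saddle point; all at B3LYP-D3(BJ)/def2-SVP, geometries and harmonic frequencies too, as an ideal gas at 298.15 K and 1 atm. The Gibbs free energy of activation is the electronic barrier plus the changes in zero-point energy and thermal enthalpy, plus the entropy term, which is minus the temperature times the change in entropy. This step's barrier: 58.5 kcal/mol in electronic energy, 56.9 kcal/mol in free energy; the correction is -1.6 kcal/mol. 36 steps of the class are counted: their median correction is -2.3 kcal/mol, and four of five run from -3.8 kcal/mol to -0.8 kcal/mol; this step's correction lies inside that range. With 2.3 kcal/mol taken off, the electronic barrier met the barrier in free energy within 1.5 kcal/mol in at least four of five counted steps; the same serves for a further step of the class. The rule's answer for this step is 56.2 kcal/mol, the calculated barrier 56.9 kcal/mol; they part by 0.7 kcal/mol: inside the margin.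

How often such an estimate holds was counted on some computed cases of the class; for further cases it may hold less often.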